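`COC(=O)c1ccc(/[N:6]=[C:7](\C)[N-:9][N+:8]#[C:2]C)cc1`

Which bonds have to be made and which broken, and where does C2-N6 come in? Read them off the reaction as drawn: `COC(=O)c1ccc(/[N:6]=[C:7](\C)[N-:9][N+:8]#[C:2]C)cc1>>COC(=O)c1ccc(-[n:6]2[c:2](C)[n:8][n:9][c:7]2C)cc1`. You find exactly one new bond, C2-N6, and you find no bond that is lost outright. Three other bonds stay in place and change their character, so take them in turn. C2-N8 is drawn as a triple bond in the reactant and as a ring bond in the product. C7-N6 is drawn as a double bond in the reactant and as a ring bond in the product. N9-C7 is drawn as a single bond in the reactant and as a ring bond in the product.

How do these four bonds connect? Walk along the chain. C2 carries a methyl group and is tied to N8, and N8 is tied to N9. N9 is tied to C7, which carries the second methyl group and is tied to N6. N6 carries the benzene ring, with the ester group on the ring carbon opposite. That makes five atoms in an open chain, with C2 at one end and N6 at the other. When C2-N6 forms, the chain closes on itself into a five-membered ring.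

What about the formal charges? The reactant has a plus on N8 and a minus on N9, and the product has neither, so the molecule is neutral on both sides of the arrow. The nitrogen-nitrogen bond stands in both structures, and so do both methyl groups, the benzene ring and the ester group. Now you can ask the real question: how high is the barrier between the open chain and the ring?

Energies are electronic, at B3LYP-D3(BJ)/def2-SVP; the barrier is counted from the minimum at the reactant end of the path; each number in a solvent rests on single points at the gas-phase geometries and is set against the gas phase; 0.5 kcal/mol or less counts as about the same. For the closure of the chain, the calculation finds a barrier of 5.3 kcal/mol in the gas phase. Keep your eye on C2 and N6, the two ends of the chain. With the conductor-like model, acetonitrile raises the barrier by 0.9 kcal/mol; toluene raises it by 0.5 kcal/mol: the second counts as about the same as in the gas phase. N6 bears its benzene ring at both ends of the path. With SMD, acetonitrile raises the barrier by 1.0 kcal/mol; toluene raises it by 0.7 kcal/mol. C7 bears its methyl group on both sides of the arrow as well. For each solvent the two continuum models, the conductor-like one and SMD, give barriers within 0.5 kcal/mol of each other. The charges are IAO charges. The labelled atoms, as drawn, are the methyl-bearing carbons C2 and C7, the chain nitrogens N8 and N9 and the aryl-bearing nitrogen N6, and at them C2-N6 forms and N9-C7, C2-N8 and C7-N6 change their bond order. The labelled atoms bear about as much charge, whatever its sign, at the transition state as at the reactant end of the path. Take 100 steps computed alike whose labelled atoms bear about as much charge, signs aside, at the transition state: acetonitrile in the conductor-like model lowers the barrier in 46 of them, leaves it about the same in 36 and raises it in 18; this step is among the 18 with the higher barrier; in SMD acetonitrile raises this step's barrier.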